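In `CC[C:7](=[CH2:3])[CH:6]=[O:4]` the atom C7 carries an ethyl group and stands between two unsaturated neighbours: the methylene end C3, joined to it by a double bond, and the aldehyde carbon C6, which holds the oxygen O4 by a double bond. These four atoms, C3, C7, C6 and O4, make a chain with a double bond at each end and a single bond, C7-C6, in its middle. In `C1C[CH:5]=[CH:2]O1` the double bond lies between C5 and C2, inside a five-membered ring. The two carbons differ in what stands next to them: C2 is bonded to the ring oxygen, C5 to a ring methylene group. The reaction as drawn is `CC[C:7](=[CH2:3])[CH:6]=[O:4].C1C[CH:5]=[CH:2]O1>>CC[C:7]1=[CH:6][O:4][C@@H:2]2OCC[C@@H:5]2[CH2:3]1`.

Which atoms meet? In the product C3 is bonded to C5 and O4 to C2, so the two ends of the chain have joined the two carbons of the ring double bond. Two bonds form, C3-C5 and O4-C2, and no bond breaks as drawn. Three double bonds stand on the reactant side and one on the product side. C3-C7 drops to a single bond, C6-O4 drops to a single bond and C5-C2 drops to a single bond, while C7-C6 rises to a double bond. The product has a six-membered ring of O4, C6, C7, C3, C5 and C2, fused at C5 and C2 to the five-membered ring of the starting material. C2 now bears two oxygens, O4 and the ring oxygen, and the ethyl group remains on C7, one end of the remaining double bond. At the transition state the reacting atoms form a ring of six atoms, and the shape is exo. How high is the barrier of this step, and how far does it differ from one calculation to the next?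

Energies are electronic, at B3LYP-D3(BJ)/def2-SVP; the barrier is counted from the complex of the two partners; each number in a solvent rests on single points at the gas-phase geometries and is set against the gas phase; 0.5 kcal/mol or less counts as about the same. The calculation finds a barrier of 17.7 kcal/mol in the gas phase for this step. Acetonitrile lowers the barrier by 1.7 kcal/mol in the conductor-like model and lowers it by 1.5 kcal/mol in SMD. Toluene lowers the barrier by 0.9 kcal/mol in the conductor-like model and lowers it by 0.7 kcal/mol in SMD. In the conductor-like model the barrier comes out 0.8 kcal/mol lower in acetonitrile than in toluene. By charge is meant the IAO charge. The labelled atoms are C3, C7, C6 and O4 of the chain and C5 and C2 of the ring double bond, where C3-C5 and O4-C2 form, C3-C7, C6-O4 and C5-C2 drop to single bonds, and C7-C6 rises to a double bond. The labelled atoms bear about as much charge, whatever its sign, at the transition state as at the reactant end of the path. In every 100 steps computed alike whose labelled atoms bear about as much charge, signs aside, at the transition state, acetonitrile in the conductor-like model lowers the barrier in 51, raises it in 16 and leaves it about the same in 33: this step belongs to the 51 with the lower barrier; in SMD acetonitrile lowers this step's barrier.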